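`O=[N+]([O-])/[CH:5]=[CH:8]/[CH:6]=[CH2:1].c1cncc(C[CH:2]=[O:7])c1`

Let us look at one position only: the group on C5 of the diene. Seven groups are tried there: nitro, hydrogen, bromo, trifluoromethyl, chloro, fluoro and methyl. Everything else stays the same, and the partner in every case is the aldehyde `O=CCc1cccnc1`. Here is the nitro member as drawn, with its reacting atoms numbered: `O=[N+]([O-])/[CH:5]=[CH:8]/[CH:6]=[CH2:1].c1cncc(C[CH:2]=[O:7])c1>>O=[N+]([O-])[C@H:5]1[CH:8]=[CH:6][CH2:1][O:7][C@H:2]1Cc1cccnc1`.

What do all seven share? Read the labels and you will see that two bonds form. C5-C2 joins the end of the diene that carries the group to the aldehyde carbon, and C1-O7 joins the opposite end of the diene to the aldehyde oxygen. The product therefore holds a ring of six atoms: C5, C8, C6, C1, O7 and C2. Inside that ring C8-C6 rises to a double bond, C5-C8 drops to a single bond, C6-C1 drops to a single bond, and C2-O7 drops to a single bond. Now move to the saddle point: there the reacting atoms form a ring of six atoms as well.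

Where does the varied group sit? On C5 itself, an atom that takes up one of the new bonds. C5 stands at the opposite end of the four-carbon chain from C1, the atom that takes up the bond to oxygen.

Now sort the members as drawn. In the bromo, chloro and fluoro members a single halogen atom is bonded straight to C5: `[CH2:1]=[CH:6]/[CH:8]=[CH:5]/Br`, `[CH2:1]=[CH:6]/[CH:8]=[CH:5]/Cl` and `[CH2:1]=[CH:6]/[CH:8]=[CH:5]/F`. In the methyl and trifluoromethyl members C5 carries a carbon: `[CH2:1]=[CH:6]/[CH:8]=[CH:5]/C` and `[CH2:1]=[CH:6]/[CH:8]=[CH:5]/C(F)(F)F`. The nitro member has nitrogen on C5, with a formal positive charge on that nitrogen and a formal negative charge on one oxygen: `[CH2:1]=[CH:6]/[CH:8]=[CH:5]/[N+](=O)[O-]`. The hydrogen member carries no group at all: its diene is `[CH2:5]=[CH:8][CH:6]=[CH2:1]`, with C5 and C1 both methylene ends.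

You now have two open questions. How high is the barrier for each member? And what else changes along with it?

Before we touch an energy, fix the convention: unless something else is named, barriers are counted from the separated molecules and given in electronic energy, in the gas phase, at ωB97M-V/def2-TZVP//B3LYP-D3(BJ)/def2-SVP. Take the nitro and hydrogen members as a pair, and you find that the barrier in electronic energy above the separated molecules at ωB97M-V/def2-TZVP//B3LYP-D3(BJ)/def2-SVP in the gas phase for the nitro member, 20.7 kcal/mol, is lower than that for the hydrogen member, 24.1 kcal/mol. In the next pair, the barrier in electronic energy above the separated molecules at ωB97M-V/def2-TZVP//B3LYP-D3(BJ)/def2-SVP in the gas phase for the bromo member, 22.7 kcal/mol, and that for the trifluoromethyl member, 22.4 kcal/mol, are about the same. Then come the two remaining halogen members, where the barrier in electronic energy above the separated molecules at ωB97M-V/def2-TZVP//B3LYP-D3(BJ)/def2-SVP in the gas phase for the chloro member, 23.1 kcal/mol, and that for the fluoro member, 23.9 kcal/mol, are about the same. That leaves one group, with a barrier for the methyl member of 23.9 kcal/mol in electronic energy above the separated molecules at ωB97M-V/def2-TZVP//B3LYP-D3(BJ)/def2-SVP in the gas phase. Across all seven the calculation finds a range of 3.4 kcal/mol between the lowest and the highest value of the barrier in electronic energy above the separated molecules at ωB97M-V/def2-TZVP//B3LYP-D3(BJ)/def2-SVP in the gas phase in the series.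

What should you compare with these numbers? Take one quantity at a time, and begin with the energy between the two sides of the reaction. Start from a reaction energy of -27.8 kcal/mol in electronic energy between the separate, relaxed molecules of the two sides at ωB97M-V/def2-TZVP//B3LYP-D3(BJ)/def2-SVP in the gas phase for the nitro member. Beside it stands a reaction energy of -29.0 kcal/mol in electronic energy between the separate, relaxed molecules of the two sides at ωB97M-V/def2-TZVP//B3LYP-D3(BJ)/def2-SVP in the gas phase for the hydrogen member. The calculation then gives a reaction energy of -30.5 kcal/mol in electronic energy between the separate, relaxed molecules of the two sides at ωB97M-V/def2-TZVP//B3LYP-D3(BJ)/def2-SVP in the gas phase for the bromo member. Next you have a reaction energy of -28.2 kcal/mol in electronic energy between the separate, relaxed molecules of the two sides at ωB97M-V/def2-TZVP//B3LYP-D3(BJ)/def2-SVP in the gas phase for the trifluoromethyl member. Write down a reaction energy of -29.4 kcal/mol in electronic energy between the separate, relaxed molecules of the two sides at ωB97M-V/def2-TZVP//B3LYP-D3(BJ)/def2-SVP in the gas phase for the chloro member too. Then take a reaction energy of -26.9 kcal/mol in electronic energy between the separate, relaxed molecules of the two sides at ωB97M-V/def2-TZVP//B3LYP-D3(BJ)/def2-SVP in the gas phase for the fluoro member. The list closes with a reaction energy of -27.1 kcal/mol in electronic energy between the separate, relaxed molecules of the two sides at ωB97M-V/def2-TZVP//B3LYP-D3(BJ)/def2-SVP in the gas phase for the methyl member.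

Does the reaction energy go along with the barrier here?

Among the seven members, in five of the eight pairs that differ in both, the lower barrier in electronic energy above the separated molecules at ωB97M-V/def2-TZVP//B3LYP-D3(BJ)/def2-SVP in the gas phase goes with the lower reaction energy between the separate, relaxed molecules of the two sides, in the other three with the higher: the two do not go one way together; in four further pairs the barrier differs though the reaction energy does not.

Turn now to the saddle point itself. Where on the path does it stand? The transition state is central in all seven members. To talk about how far a bond has come, you need one definition: by bond order is meant the Wiberg bond order in the IAO basis, at B3LYP-D3(BJ)/def2-SVP. How far have the two new bonds come in the two members we began with? C5-C2 stands at 44% of its change in bond order at the transition state of the nitro member, and C1-O7 stands at 41% of its change in bond order. For the diene with hydrogen on C5, C5-C2 stands at 48% of its change in bond order at the transition state of the hydrogen member, and C1-O7 stands at 37% of its change in bond order.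

Now look at the lengths of the two new bonds, group by group. Begin with nitrogen on C5, where the optimised structure has 2.10 Å for C5-C2 and 1.95 Å for C1-O7 at the transition state of the nitro member. With hydrogen on C5, you read 2.04 Å for C5-C2 and 2.03 Å for C1-O7 at the transition state of the hydrogen member. Three further structures show 2.08 Å for C5-C2 and 1.99 Å for C1-O7 at the transition state of the bromo member, 2.08 Å for C5-C2 and 1.99 Å for C1-O7 at the transition state of the trifluoromethyl member and 2.08 Å for C5-C2 and 1.99 Å for C1-O7 at the transition state of the chloro member. The remaining two show 2.03 Å for C5-C2 and 2.04 Å for C1-O7 at the transition state of the fluoro member and 2.05 Å for C5-C2 and 2.01 Å for C1-O7 at the transition state of the methyl member.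

Does the C5-C2 distance at the transition state go along with the barrier?

Among the seven members, in every pair that differs in both, the lower barrier in electronic energy above the separated molecules at ωB97M-V/def2-TZVP//B3LYP-D3(BJ)/def2-SVP in the gas phase goes with the longer C5-C2 distance at the transition state; in five further pairs the barrier differs though that distance does not.

And the C1-O7 distance at the transition state?

Among the seven members, in every pair that differs in both, the lower barrier in electronic energy above the separated molecules at ωB97M-V/def2-TZVP//B3LYP-D3(BJ)/def2-SVP in the gas phase goes with the shorter C1-O7 distance at the transition state; in two further pairs the barrier differs though that distance does not.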